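`O[NH:6][C:8](O)(O)[CH:5](O)[OH:2]`

Four bonds have to change in this step: C5-N6 and C8-O2 form, while C5-O2 and C8-N6 break. The reaction as drawn is `O[NH:6][C:8](O)(O)[CH:5](O)[OH:2]>>O[NH:6][CH:5](O)[C:8](O)(O)[OH:2]`. In the reactant, N6 carries a hydroxyl group of its own and is bound to C8, which also bears two hydroxyl groups. O2 is the oxygen of a hydroxyl group on C5, and C5 holds a second hydroxyl group and a hydrogen atom. On the right-hand side N6 stands on C5 and O2 on C8, so C8 bears three hydroxyl groups and C5 keeps one hydroxyl group and its hydrogen atom. The carbon-carbon bond between the two centres appears on both sides, and the hydroxyl group on N6 stays where it is. At the transition state the reacting atoms C5, N6, C8 and O2 make up a ring of four atoms.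

Two conventions apply to all that comes next. By bond order is meant the Wiberg bond order in the IAO basis, by charge the IAO charge. The level is B3LYP-D3(BJ)/def2-SVP in the gas phase and the energies are given in electronic energy, unless something else is named; a barrier is counted from the minimum at the reactant end of the path. For C5 and C8 and their links to N6 and O2, at 1% of the stretch of the path in which the bonds change the electronic energy at B3LYP-D3(BJ)/def2-SVP in the gas phase is 18.9 kcal/mol above the minimum at the reactant end of the path, with C5-N6 at 2.56 Å (bond order 0.02), C8-O2 at 2.45 Å (0.04), C5-O2 at 1.39 Å (0.99), C8-N6 at 1.72 Å (0.78). Where does the transition state lie? The transition state comes at 60% of the stretch of the path in which the bonds change. How far have the four bonds moved there? The four forming and breaking bonds have made 51% of their change in bond order at the transition state, on average: by that measure (under 40% early, over 60% late) it is central; where it lies on the way, in per cent of the stretch, is another measure. Which of the two bonds to N6 has come further at that point? At the transition state, C5-N6 is less advanced than C8-N6. And of the two bonds at C8? C8-N6 is further along than C8-O2 at the transition state. And of the two bonds to O2? At the transition state, C5-O2 is further along than C8-O2. Which of the two breaking bonds, C5-O2 or C8-N6, is the more advanced there? At the transition state, C5-O2 is less advanced than C8-N6. How high is this saddle point? The computed climb comes out as an 84.3 kcal/mol barrier in electronic energy above the minimum at the reactant end of the path at B3LYP-D3(BJ)/def2-SVP in the gas phase. Right beside it stands an 89.6 kcal/mol barrier in electronic energy above the minimum at the reactant end of the path at ωB97M-V/def2-TZVP//B3LYP-D3(BJ)/def2-SVP in the gas phase.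

Do the bonds change together or one after the other? Along the path C5-N6 lags behind C8-N6, and along the path C8-O2 lags behind C8-N6. Along the path the bonds change in one stage. At which point of the stretch does C8-N6 reach the middle of its change? C8-N6 is half changed at 36% of the stretch of the path in which the bonds change. Once again for C5 and C8, at 100% of the stretch of the path in which the bonds change the electronic energy at B3LYP-D3(BJ)/def2-SVP in the gas phase is 17.3 kcal/mol above the minimum at the reactant end of the path, with C5-N6 at 1.53 Å (bond order 0.94), C8-O2 at 1.56 Å (0.83), C5-O2 at 2.28 Å (0.03), C8-N6 at 2.51 Å (0.01). The point at 100% of that stretch is not the path's end: its energy stands 20.9 kcal/mol above the minimum at the product end of the path. The calculation gives a reaction energy of -3.6 kcal/mol in electronic energy between the minima at the two ends of the path at B3LYP-D3(BJ)/def2-SVP in the gas phase.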